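How high is the barrier for each of these molecules? I turn to the drawings first. The first is `c1c(c[cH:4][c:8](-[c:1]2[cH:9]n(Cc3ccccc3)c3[c:10]2[CH2:3]NCC3)[c:2]1[Cl:6])Cl`, compound P. A benzene ring with two chlorines hangs on a pyrrole through C1-C8. The pyrrole nitrogen carries a benzyl group, and a saturated ring with a second nitrogen is fused to the pyrrole. The second is `[c:12]1(-[c:18]2[c:13](ccc[cH:17]2)[Cl:20])[c:16]2[cH:11]c[n+](c(c2nc(C2CCN(CC2)C(C)=O)[cH:15]1)-c1c(cccc1F)F)[O-]`, compound Q. A chlorophenyl ring hangs on a pyridine ring through C18-C12. That pyridine is fused to a second pyridine ring, whose nitrogen bears an oxygen. A difluorophenyl group sits on the carbon beside that oxidised nitrogen. An acetylated piperidine sits on the first pyridine ring, beside its nitrogen. The source of structures and energies is a neural network potential named OrbMol v2. I keep that in mind and go to the moving part. The step, each time, is a turn about the bond that joins two aromatic rings, by way of the flat form. I see the same plan in both drawings: a chlorinated benzene ring turns against a fused heteroaromatic partner. The partner is where they part ways, a pyrrole in compound P and a pyridine in compound Q. These molecules differ in more than the groups beside the axis. I start with compound P and trace the atoms around its axis. Next to the axis of compound P, C2 bears a chlorine, C4 bears a hydrogen, C10 belongs to a fused ring and C9 bears a hydrogen. The second chlorine sits on the far edge of the benzene ring, away from the axis. At the top C10 of compound P faces C4 and C9 faces C2. The twist about C1-C8 of compound P moves from about 45° through 6° at the top to about 55°. I follow H3 and find it on the saturated carbon attached to C10. Where C10 of compound P passes C4, the nearest approach is H3···H4 at 1.89 Å. On the edge where C9 of compound P faces C2, the closest contact at the top is H9···Cl6 at 2.44 Å. At the outset C1-C8 of compound P is 1.47 Å, at the top 1.48 Å, at the finish 1.47 Å. The potential approximates ωB97M-V with def2-TZVPD. Now I turn to the energies of compound P. The zero is the first minimum, in gas-phase electronic energy. I read a climb of 4.3 kcal/mol to the saddle point for compound P. Each barrier comes from one starting conformer only. The second minimum of compound P sits 1.0 kcal/mol above the first. I also note 3.3 kcal/mol for the reverse step of compound P. Now I go to compound Q and trace its axis the same way. Of the four atoms beside the axis of compound Q, C16 belongs to a fused ring, C15 bears a hydrogen, C13 bears a chlorine and C17 bears a hydrogen. Going through the plane brings C13 of compound Q past C15 and C17 past C16. The twist of one ring against the other of compound Q is about 70° at the outset, 9° at the top and about 75° at the finish. Where C13 of compound Q passes C15, Cl20···H15 closes to 2.26 Å at the top. I follow H11 and find it on the ring carbon attached to C16, in the second pyridine ring. Where C17 of compound Q passes C16, H17···H11 closes to 1.67 Å at the top. C18-C12 of compound Q reads 1.51 Å at the top, against 1.49 Å at the outset and 1.49 Å at the finish. The angle C13-C18-C12 of compound Q goes from 123° at the outset to 126° at the top and to 122° at the finish. Here I find a climb of 20.7 kcal/mol to the saddle point for compound Q. End minus start of compound Q comes to 0.1 kcal/mol, and the two count as level. Each molecule has one computed saddle point here, and more may exist. I set the two energy profiles side by side. From compound P to compound Q the barrier goes up by 16.4 kcal/mol.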